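Which bonds change in `[CH:4]#[N+:8][CH2-:5].CN(C)[CH:9]=[CH2:2]>>CN(C)[C@@H:9]1[CH2:5][N:8]=[CH:4][CH2:2]1`, and how high is the barrier of this step?

The reactant on the left is a chain of three heavy atoms: C4, N8 and C5. C4 carries one hydrogen and is triple-bonded to N8. N8 bears a formal positive charge and is singly bonded to C5, a methylene carbon with a formal negative charge. The ends of this chain are therefore C4 and C5, and N8 stands between them. The second reactant is an alkene: C9 carries the dimethylamino group and one hydrogen, and C2 is the unsubstituted methylene end.

Now compare the drawn product with the two reactants. C4-C2 forms and C5-C9 forms, so C9, the carbon with the amino group, is joined to C5, and C2 is joined to C4. Two bonds form in this step, and C2-C9 drops to a single bond. As drawn, no bond breaks and no atom is lost. No hydrogen moves either: C4 and C9 keep one hydrogen each, and C2 and C5 keep two each.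

The product holds a five-membered ring of four carbons and one nitrogen. Read round the ring, the atoms run C9, C5, N8, C4, C2. The ring carries one carbon-nitrogen double bond, between N8 and C4, where the reactant has a triple bond between them. No formal charges remain in the drawn product. C9 now carries four different groups: hydrogen, the dimethylamino group, C5 and C2. The product is drawn with one configuration at that centre. The nitrogen of the dimethylamino group makes no new bond as drawn and stays attached to C9.

No structure was relaxed in a solvent: each number there rests on single points at the gas-phase geometries and is set against the gas phase; energies are electronic, at B3LYP-D3(BJ)/def2-SVP, the barrier counted from the complex of the two partners; 0.5 kcal/mol or less counts as about the same.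

The calculation gives this ring closure a barrier of 11.0 kcal/mol in the gas phase.

In the conductor-like model acetonitrile lowers the barrier by 0.4 kcal/mol and toluene lowers it by 0.1 kcal/mol: both count as about the same as in the gas phase.

In SMD acetonitrile lowers the barrier by 1.0 kcal/mol and toluene lowers it by 0.5 kcal/mol: the second counts as about the same as in the gas phase.

The two continuum models part most for acetonitrile: SMD gives a barrier 0.6 kcal/mol lower than the conductor-like model.

Charges are IAO charges.

The labelled atoms are C4, N8 and C5 of the charged reactant and C9 and C2 of the alkene, and at them C4-C2 and C5-C9 form while C2-C9 drops to a single bond.

At the transition state the labelled atoms bear about as much charge, signs aside, as at the reactant end of the path.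

Of every 100 steps computed alike whose labelled atoms bear about as much charge, signs aside, at the transition state, acetonitrile in the conductor-like model lowers the barrier in 51, leaves it about the same in 33 and raises it in 16: this step is one of the 33 with about the same barrier; in SMD acetonitrile lowers this step's barrier.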